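Bonds to account for in `C1C[C:6](=[O+:2][O-:8])C1.Fc1ccccc1C[OH:4]>>Fc1ccccc1C[O:4][C:6]1([O:2][OH:8])CCC1`: C6-O4 and O8-H4 have to be made, and O4-H4 has to be broken. As drawn, from left to right, this step is an addition of the O-H bond of a single water or alcohol molecule across a carbonyl oxide, computed in the gas phase.

Left side, two molecules. The carbonyl oxide `[O-:8][O+:2]=[C:6]1CCC1` is built on a four-membered carbon ring with three methylene groups in it. The remaining ring atom is C6, double-bonded to O2. O2 carries a formal plus charge and is bonded to O8, a terminal oxygen with a formal minus charge. The alcohol `[OH:4]Cc1ccccc1F` is a benzene ring with two neighbouring substituents, a fluorine atom and a methylene group. That methylene carbon bears O4, and O4 bears H4.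

Right side, one molecule: `[OH:8][O:2][C:6]1([O:4]Cc2ccccc2F)CCC1`, with no formal charges anywhere. Worth keeping straight: C6 now carries two different oxygens. O4 joins it to the fluorobenzyl group, and O2 starts a hydroperoxy group, with O8 next along the chain and H4 at its end. C6-O2 drops to a single bond, leaving C6 with four single bonds: two to its ring neighbours, one to O4, one to O2. H4 passes from O4 to O8. The alcohol's oxygen and the terminal oxygen of the carbonyl oxide are the two atoms that trade this hydrogen, and the two fragments end up as one molecule through C6-O4.

By reaction energy is meant the difference between the separate, relaxed molecules of the two sides; all energies are electronic energies in the gas phase; one set of geometries, optimised at B3LYP-D3(BJ)/def2-SVP, serves both levels. This step's reaction energy is -45.6 kcal/mol at B3LYP/def2-SVP and -52.7 kcal/mol at B3LYP-D3(BJ)/def2-SVP; the shift is -7.1 kcal/mol. Among the 124 steps counted for this class, the shift has its median at -4.9 kcal/mol; -6.9 kcal/mol to -2.9 kcal/mol holds eight of ten; not among those counted, this step lies under that span. Given a further step of the class, the class's rule gives that step's reaction energy at B3LYP-D3(BJ)/def2-SVP as the one at B3LYP/def2-SVP less 4.9 kcal/mol, give or take 2.0 kcal/mol (how far that span reaches from its median); it is the shift's spread that the margin measures: how near either level comes to the true value is another matter. This step by the rule: -45.6 kcal/mol less 4.9 kcal/mol comes to -50.5 kcal/mol, where B3LYP-D3(BJ)/def2-SVP gives -52.7 kcal/mol, 2.2 kcal/mol away, outside the margin; if the 4.9 kcal/mol is left out, the gap comes to 7.1 kcal/mol.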